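You asked me: when the group on one end of the diene changes, how high is the barrier of this cycloaddition, and what else changes along with it?

Let us begin with the bromo member as drawn, `Br/[CH:8]=[CH:3]/[CH:9]=[CH2:7].O=C1C=CC(=O)[CH:2]=[C:6]1Br>>O=C1C=CC(=O)[C@H:2]2[CH2:7][CH:9]=[CH:3][C@@H:8](Br)[C@@:6]12Br`. The diene is `[CH2:7]=[CH:9]/[CH:3]=[CH:8]/Br` and the dienophile is `O=C1C=CC(=O)[C:6](Br)=[CH:2]1`. Look at the four carbons that will react. C7 is the methylene end of the diene and carries two hydrogens. C8 is the other end of the diene, and in this member it carries a bromine. On the dienophile, C2 bears a single hydrogen and C6 bears a bromine, and each of these two carbons sits next to a carbonyl carbon of the ring. So C8 and C6, the two atoms that carry a group other than hydrogen, are the pair that will be joined, and C7 and C2 make up the other pair.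

Now read the change from the drawing. C7-C2 forms and C8-C6 forms. Two bonds form, and the reacting atoms make a ring of six atoms at the transition state. Inside the diene, C9-C3 rises to a double bond, and C7-C9 and C3-C8 each drop to a single bond. On the dienophile, C2-C6 drops to a single bond. The product is `O=C1C=CC(=O)[C@:6]2(Br)[C@H:8](Br)[CH:3]=[CH:9][CH2:7][C@H:2]12`, with two rings sharing C2-C6, and the group from C8 and the bromine on C6 now stand on neighbouring ring carbons.

What differs from member to member is the group on C8 and nothing else. Beside the bromo diene stand the methyl diene `[CH2:7]=[CH:9]/[CH:3]=[CH:8]/C`, the fluoro diene `[CH2:7]=[CH:9]/[CH:3]=[CH:8]/F` and the methoxy diene `[CH2:7]=[CH:9]/[CH:3]=[CH:8]/OC`. The dienophile is the same in all four. The varied group is attached directly to a reacting carbon, and the forming C8-C6 bond links that carbon to the carbon that bears the bromine. By the atom bound to C8, the members fall into three sorts: a halogen in the bromo and fluoro members, an oxygen in the methoxy member, and a carbon in the methyl member.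

From these structures alone, what would one expect for the barriers? The forecaster assumed that the quinone ring of the dienophile would be strongly electron-poor. The forecaster reasoned that the barrier would depend chiefly on how well the group on C8 raises the electron density and the energy of the diene's occupied pi system. The forecaster thought that the methoxy oxygen would feed a lone pair straight into the diene and that this should give the lowest barrier. The forecaster expected that the methyl group would be a weaker donor and would come next. The forecaster judged that bromine and fluorine would both withdraw electrons through the sigma framework. It reasoned that fluorine would return little through its tight lone pairs (a mistake, since fluorine is a better pi donor than bromine), while bromine would interact better with the dienophile through its diffuse ones. The forecaster expected that the bromo diene would lie below the fluoro diene and that the fluoro diene would have the highest barrier of the four.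

Now to the calculation. Barriers are counted from the separated molecules; unless something else is named they are given in electronic energy, in the gas phase, at ωB97M-V/def2-TZVP//B3LYP-D3(BJ)/def2-SVP. The blind forecast that the barriers would rise in the order the methoxy member, the methyl member, the bromo member and the fluoro member holds as far as the calculation tells them apart: in rising order of the barrier in electronic energy above the separated molecules at ωB97M-V/def2-TZVP//B3LYP-D3(BJ)/def2-SVP in the gas phase: the methoxy member, 7.7 kcal/mol; the methyl member, 10.7 kcal/mol; the bromo member, 13.8 kcal/mol, and the fluoro member, 13.8 kcal/mol, about the same. These four barriers span a range of 6.1 kcal/mol between the lowest and the highest value of the barrier in electronic energy above the separated molecules at ωB97M-V/def2-TZVP//B3LYP-D3(BJ)/def2-SVP in the gas phase in the series.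

With the barriers in place, we can take other quantities one at a time, and the reaction energy comes next. In the calculation, in rising order of the reaction energy in electronic energy between the separate, relaxed molecules of the two sides at ωB97M-V/def2-TZVP//B3LYP-D3(BJ)/def2-SVP in the gas phase: the fluoro member, -44.6 kcal/mol; the bromo member, -43.3 kcal/mol, and the methyl member, -42.5 kcal/mol, about the same; the methoxy member, -40.1 kcal/mol. Does the reaction energy go along with the barrier here?

Among the four members, in every pair that differs in both, the lower barrier in electronic energy above the separated molecules at ωB97M-V/def2-TZVP//B3LYP-D3(BJ)/def2-SVP in the gas phase goes with the higher reaction energy between the separate, relaxed molecules of the two sides; in one further pair the barrier differs though the reaction energy does not.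

Now the two forming bonds at the transition state, one member at a time. By bond order is meant the Wiberg bond order in the IAO basis, at B3LYP-D3(BJ)/def2-SVP. The transition state is early in all four members. C7-C2 is further along than C8-C6 at the transition state of the bromo member. Put in figures, C7-C2 stands at 50% of its change in bond order at the transition state of the bromo member, and C8-C6 stands at 17% of its change in bond order. With the methyl group on C8, C7-C2 stands at 50% of its change in bond order at the transition state of the methyl member, and C8-C6 stands at 16% of its change in bond order. The fluoro member has its own pair of values: C7-C2 stands at 48% of its change in bond order at the transition state of the fluoro member, and C8-C6 stands at 20% of its change in bond order. Turning to the methoxy member, C7-C2 stands at 47% of its change in bond order at the transition state of the methoxy member, while C8-C6 stands at 12% of its change in bond order.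

How far apart are these atoms in the optimised structures? C8-C6 at the transition state of the methoxy member, 2.76 Å, is longer than C7-C2, 1.99 Å. C7-C2 at the transition state of the fluoro member, 1.99 Å, is shorter than C8-C6, 2.57 Å. The other two members have a C7-C2 distance of 1.96 Å at the transition state of the methyl member and a C7-C2 distance of 1.96 Å at the transition state of the bromo member. Across all four, in rising order of the length of C8-C6 at the transition state: the fluoro member, 2.57 Å; the bromo member, 2.68 Å; the methyl member, 2.75 Å, and the methoxy member, 2.76 Å, about the same. Does the C8-C6 distance at the transition state go along with the barrier?

Among the four members, in every pair that differs in both, the lower barrier in electronic energy above the separated molecules at ωB97M-V/def2-TZVP//B3LYP-D3(BJ)/def2-SVP in the gas phase goes with the longer C8-C6 distance at the transition state; in one further pair the barrier differs though that distance does not.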